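In `O=C1CC[N+:5](=[CH2:4])[N-:2]1.C[C:7]#[C:8]c1ncco1>>C[C:7]1=[C:8](c2ncco2)[CH2:4][N:5]2CCC(=O)[N:2]21` two bonds form, C4-C8 and N2-C7, and neither molecule loses an atom. Nothing is drawn as broken outright: C4-N5 drops to a single bond, and C8-C7, a triple bond on the left, stands as a double bond on the right. The step drawn here, read from left to right, is a 1,3-dipolar cycloaddition of an azomethine imine to an alkyne. The left-hand molecule is a five-membered ring of N2, N5, two methylene carbons and a carbonyl carbon; the carbonyl carbon is bonded to N2, and C4 is a methylene end outside the ring, doubly bonded to N5. N5 bears a formal positive charge and N2 a formal negative one. The alkyne has a methyl group on C7 and an oxazole ring on C8. In the product C4 is bonded to the alkyne carbon with the oxazole ring, N2 to the one with the methyl group, and both formal charges are gone. The five atoms N2, N5, C4, C8 and C7 make up the new ring, which shares the nitrogen-nitrogen bond with the old one, so the product is a bicycle of two five-membered rings.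

How high is the saddle point on the way there, how much energy separates the two ends of the path, and how far do these numbers differ from level to level? The saddle point and the minima on both sides were optimised at B3LYP-D3(BJ)/def2-SVP; every other level here is a single point on those structures. Unless something else is named, an energy here is an electronic energy at B3LYP-D3(BJ)/def2-SVP in the gas phase and a barrier is counted from the complex of the two partners. For the step as drawn, the calculation finds a barrier of 15.1 kcal/mol in electronic energy above the complex of the two partners at B3LYP-D3(BJ)/def2-SVP in the gas phase. The path as a whole comes out with a -51.9 kcal/mol reaction energy in electronic energy between the minima at the two ends of the path at B3LYP-D3(BJ)/def2-SVP in the gas phase.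

With the basis set alone exchanged, single points on these structures yield a barrier of 14.0 kcal/mol in electronic energy above the complex of the two partners at B3LYP-D3(BJ)/6-31G(d)//B3LYP-D3(BJ)/def2-SVP in the gas phase. For the whole path they yield a -51.2 kcal/mol reaction energy in electronic energy between the minima at the two ends of the path at B3LYP-D3(BJ)/6-31G(d)//B3LYP-D3(BJ)/def2-SVP in the gas phase. With B3LYP-D3(BJ)/def2-SVP as the reference, B3LYP-D3(BJ)/6-31G(d)//B3LYP-D3(BJ)/def2-SVP gives a barrier, counted from the complex of the two partners, that is 1.1 kcal/mol lower, in electronic energy in the gas phase.

With a second functional on that same basis set, the computed step has a barrier of 15.2 kcal/mol in electronic energy above the complex of the two partners at M06-2X/6-31G(d)//B3LYP-D3(BJ)/def2-SVP in the gas phase. The path as a whole carries a -54.9 kcal/mol reaction energy in electronic energy between the minima at the two ends of the path at M06-2X/6-31G(d)//B3LYP-D3(BJ)/def2-SVP in the gas phase. With B3LYP-D3(BJ)/def2-SVP as the reference, M06-2X/6-31G(d)//B3LYP-D3(BJ)/def2-SVP moves the barrier, counted from the complex of the two partners, by no more than 0.1 kcal/mol, in electronic energy in the gas phase: the two values count as about the same.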